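`C[C:8](C)([O:2]N)[C:7](O)=[O:9]`

Two methyl groups and an aminooxy group sit on C8 of the reactant, and the neighbouring carbon C7 is the carbon of a carboxylic acid group: `C[C:8](C)([O:2]N)[C:7](O)=[O:9]>>C[C:8]1(C)[O:9][C:7]1(O)[O:2]N`. Sorted by what happens to the bonds, this step stands with steps that start from one molecule, from two public data sets, recomputed alike, in which likewise two carbon-oxygen bonds form, a carbon-oxygen bond breaks and a carbon-oxygen double bond becomes a single bond. Membership goes by the changing bonds and by which of them share an atom, not by what else the molecule bears; the largest member has 10 non-hydrogen atoms. C8 bears no hydrogen: its four neighbours are the two methyl carbons, C7 and O2. O2 links C8 to the nitrogen of an amino group. C7 is bonded to C8, to a hydroxyl group and, by a double bond, to O9, the carbonyl oxygen. The reactant holds no ring. O2 is the atom that changes its carbon partner: the C8-O2 bond breaks and the new bond C7-O2 forms. C7-O9 drops to a single bond, and O9 becomes the bridge between C7 and C8 through the new bond C8-O9. At the saddle point the reacting atoms C7, O2, C8 and O9 form a ring of four atoms. What is new in the product `C[C:8]1(C)[O:9][C:7]1(O)[O:2]N` is a three-membered ring of C7, C8 and O9. C8 there bears the two methyl groups, and C7 bears the hydroxyl group and the aminooxy group. C7 then carries three oxygens: O2, O9 and that of the hydroxyl group. Counted from the minimum at the reactant end of the path: electronic energies, gas phase, geometries from B3LYP-D3(BJ)/def2-SVP throughout. This step's barrier is 66.3 kcal/mol at B3LYP/def2-SVP and 67.2 kcal/mol at B3LYP-D3(BJ)/def2-SVP: it moves by +0.9 kcal/mol. Of its class 72 steps are computed alike: for them that move has a median of -0.2 kcal/mol, and eight of ten lie between -0.8 kcal/mol and +0.4 kcal/mol: this step lies over the upper end of that span. In the median the class hardly moves, by -0.2 kcal/mol: what matters is the allowance; what carries over to a next step computed alike is the barrier at B3LYP/def2-SVP plus the class's median, with an allowance of 0.6 kcal/mol, as an estimate of the barrier at B3LYP-D3(BJ)/def2-SVP: the sum lay that near in eight of ten or more of the steps counted. With nothing added this step's barriers at B3LYP/def2-SVP and at B3LYP-D3(BJ)/def2-SVP lie 0.9 kcal/mol apart; the sum with the median, 66.1 kcal/mol, is 1.1 kcal/mol off, outside the allowance; on this step the median added makes the miss larger, not smaller. This step belongs to the 72 steps counted.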